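Bonds to make, by the labels of `[H]/[N:4]=[C:9](C)\[C:5](O)=[CH:2]/N>>C[C@:9]12[NH:4][C@@:5]1(O)[C@H:2]2N`: C9-C2 and C5-N4. What changes in this step is this: a carbon-carbon bond forms, a carbon-nitrogen bond forms, a carbon-carbon double bond becomes a single bond and a carbon-nitrogen double bond becomes a single bond; the class of this step holds steps that start from one molecule, taken from a public data set and computed anew, that share one pattern of such changes with it. The sorting looks at the changing bonds and at which of them share an atom, at nothing beyond in the molecule; the members hold up to 9 non-hydrogen atoms.

The reactant is one open-chain molecule whose backbone runs N4, C9, C5, C2, with a double bond at each end of that run: C9-N4 and C5-C2. N4 bears one hydrogen. C9 bears a methyl group, C5 a hydroxyl group, and C2 one hydrogen and an amino group. Both double bonds are drawn with a fixed geometry. C9-C2 forms across C5, and C5-N4 forms across C9. C5-C2 drops to a single bond, and C9-N4 drops to a single bond. At the transition state the reacting atoms stand in a ring of four atoms: C9, C2, C5 and N4. The product is bicyclic, with two three-membered rings, one made of C9, C5 and C2, the other of C9, N4 and C5, and with C9 and C5 common to both. C9, C5 and C2 now each have four single bonds and are drawn with a defined configuration, and N4 is a ring nitrogen bonded to C9, C5 and its hydrogen.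

Geometries from B3LYP-D3(BJ)/def2-SVP; on them electronic energies in the gas phase, barriers from the minimum at the reactant end of the path. The barrier of this step: 86.2 kcal/mol at B3LYP-D3(BJ)/def2-SVP; 87.0 kcal/mol at ωB97M-V/def2-TZVP; the move, +0.8 kcal/mol. Its class, 91 steps computed alike, has a median of -2.8 kcal/mol for that change, with eight of ten from -6.6 kcal/mol to +1.3 kcal/mol: this step lies inside that span. A median move of -2.8 kcal/mol is less than the scatter around it: the allowance counts for more than the median; what carries over to a next step computed alike is the barrier at B3LYP-D3(BJ)/def2-SVP plus the class's median, with an allowance of 4.1 kcal/mol, as an estimate of the barrier at ωB97M-V/def2-TZVP: of the steps counted, eight of ten or more bear that out. With nothing added this step's barrier at B3LYP-D3(BJ)/def2-SVP lies 0.8 kcal/mol from the one at ωB97M-V/def2-TZVP; the class's median brings it to 83.4 kcal/mol, which is 3.6 kcal/mol off: within the allowance; on this step the median added makes the miss larger, not smaller. This step belongs to the 91 steps counted.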